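What is the barrier of the step `Cl[C:8]1=[C:3](c2ccccn2)[CH2:5][C:1](=[O:6])[CH2:9]1>>[O+:6]#[C-:1].Cl[C:8](=[CH2:9])[C:3](c1ccccn1)=[CH2:5]`, and how far does its number shift with the way it is counted?

The ring of `[O:6]=[C:1]1[CH2:9][C:8](Cl)=[C:3](c2ccccn2)[CH2:5]1` has five atoms. On C8 sits a chlorine atom, on C3 a pyridyl ring, and the ring double bond joins these two carbons. Next to the ketone carbon C1 stand the methylene carbons C5 and C9; C5 is bonded to C3, and C9 to C8.

As drawn, from left to right, this step is a cheletropic loss of carbon monoxide from a cyclic ketone to a diene.

The bonds C9-C1 and C5-C1 break. C9-C8 and C3-C5 rise to double bonds, C8-C3 drops to a single bond, and C1-O6 rises to the triple bond of carbon monoxide.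

The forecaster expected the cost of breaking both ring bonds to C1 in one event to set the barrier. It judged that the groups on C3 and C8 would have almost no leverage on that barrier. The forecaster reasoned that the two lost sigma bonds would be nearly balanced by the new pi bonds and the carbon-oxygen triple bond. It expected that balance to end uphill in electronic energy.

For the numbers, what follows is electronic energy at ωB97M-V/def2-TZVP on geometries from B3LYP-D3(BJ)/def2-SVP in the gas phase wherever nothing else is named, with each barrier counted from the reactant at its lowest located minimum. The calculation gives a barrier of 57.9 kcal/mol in electronic energy above the reactant at its lowest located minimum at ωB97M-V/def2-TZVP//B3LYP-D3(BJ)/def2-SVP in the gas phase. On the height of this saddle point, the blind forecast of 50.0 kcal/mol for the barrier in electronic energy above the reactant at its lowest located minimum at ωB97M-V/def2-TZVP//B3LYP-D3(BJ)/def2-SVP in the gas phase came out 7.9 kcal/mol too low.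

Next comes the kind of energy. With zero-point energy included, the step has a barrier of 55.3 kcal/mol in electronic energy with zero-point energy above the reactant at its lowest located minimum at ωB97M-V/def2-TZVP//B3LYP-D3(BJ)/def2-SVP in the gas phase. Enthalpy brings a barrier of 55.7 kcal/mol in enthalpy above the reactant at its lowest located minimum at ωB97M-V/def2-TZVP//B3LYP-D3(BJ)/def2-SVP in the gas phase. Free energy brings a barrier of 55.1 kcal/mol in free energy (harmonic, 1 atm) above the reactant at its lowest located minimum at ωB97M-V/def2-TZVP//B3LYP-D3(BJ)/def2-SVP in the gas phase. Treating the low modes after Grimme yields a barrier of 55.1 kcal/mol in free energy (low modes after Grimme, 1 atm) above the reactant at its lowest located minimum at ωB97M-V/def2-TZVP//B3LYP-D3(BJ)/def2-SVP in the gas phase.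

The standard state of a free energy for dissolved species is a concentration of unit molarity, in place of a gas at unit pressure. On that molar state the harmonic treatment yields a barrier of 55.1 kcal/mol in free energy (harmonic, 1 M) above the reactant at its lowest located minimum at ωB97M-V/def2-TZVP//B3LYP-D3(BJ)/def2-SVP in the gas phase. The Grimme treatment there comes to a barrier of 55.1 kcal/mol in free energy (low modes after Grimme, 1 M) above the reactant at its lowest located minimum at ωB97M-V/def2-TZVP//B3LYP-D3(BJ)/def2-SVP in the gas phase.

Now the level of theory. With the saddle point and the minima on both sides kept as optimised at B3LYP-D3(BJ)/def2-SVP, the barrier in electronic energy above the reactant at its lowest located minimum in the gas phase comes to 57.0 kcal/mol at B3LYP-D3(BJ)/def2-SVP, 55.5 kcal/mol at M06-2X/6-311+G(d,p), 57.7 kcal/mol at M06-2X/6-31G(d) and 57.9 kcal/mol at ωB97M-V/def2-TZVP. Measured against the geometry's own level, going from B3LYP-D3(BJ)/def2-SVP to M06-2X/6-311+G(d,p)//B3LYP-D3(BJ)/def2-SVP, in electronic energy in the gas phase, lowers the barrier, counted from the reactant at its lowest located minimum, by 1.5 kcal/mol. Likewise, going from B3LYP-D3(BJ)/def2-SVP to M06-2X/6-31G(d)//B3LYP-D3(BJ)/def2-SVP, in electronic energy in the gas phase, moves the barrier, counted from the reactant at its lowest located minimum, by 0.7 kcal/mol, which counts as about the same.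

Continuum solvent comes last. Going from the gas phase to a conductor-like polarizable continuum model of acetonitrile at B3LYP-D3(BJ)/def2-SVP, in electronic energy, raises the barrier, counted from the reactant at its lowest located minimum, by 1.6 kcal/mol. With the second model of that solvent, going from the gas phase to the SMD (solvation model based on density) continuum model of acetonitrile at B3LYP-D3(BJ)/def2-SVP, in electronic energy, raises the barrier, counted from the reactant at its lowest located minimum, by 3.6 kcal/mol. For the other solvent, going from the gas phase to a conductor-like polarizable continuum model of toluene at B3LYP-D3(BJ)/def2-SVP, in electronic energy, moves the barrier, counted from the reactant at its lowest located minimum, by 0.9 kcal/mol, which counts as about the same. Its second model adds one further case: going from the gas phase to the SMD (solvation model based on density) continuum model of toluene at B3LYP-D3(BJ)/def2-SVP, in electronic energy, raises the barrier, counted from the reactant at its lowest located minimum, by 3.3 kcal/mol.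

The path ends with a reaction energy of 25.6 kcal/mol in electronic energy between the minima at the two ends of the path at ωB97M-V/def2-TZVP//B3LYP-D3(BJ)/def2-SVP in the gas phase. The same path shows a reaction energy of 31.5 kcal/mol in electronic energy between the minima at the two ends of the path at B3LYP-D3(BJ)/def2-SVP in the gas phase. The two sides show a reaction energy of 27.2 kcal/mol in electronic energy between the separate, relaxed molecules of the two sides at ωB97M-V/def2-TZVP//B3LYP-D3(BJ)/def2-SVP in the gas phase. The blind forecast of 14.0 kcal/mol for the reaction energy in electronic energy between the separate, relaxed molecules of the two sides at ωB97M-V/def2-TZVP//B3LYP-D3(BJ)/def2-SVP in the gas phase came out 13.2 kcal/mol too low.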